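The forecaster saw the two drawn molecules, the product, the bonds that change and the exo shape of the transition state. It saw no energy, no distance and no bond order from the calculation. In the naming used throughout, partner A is `[CH2-:5]/[N+:2](C)=[CH:6]\C#N`, which bears N2, C5 and C6, and partner B is `[CH2:8]=[C:1](C)C#N`, which bears C1 and C8. The whole reaction is `C/[N+:2]([CH2-:5])=[CH:6]/C#N.C[C:1](C#N)=[CH2:8]>>C[N:2]1[CH2:5][C@:1](C)(C#N)[CH2:8][C@@H:6]1C#N`. In partner A the positively charged N2 carries a methyl group and stands between two carbons: C5, a methylene end drawn with the negative charge, and C6, which bears a cyano group. In partner B the double bond joins C8, a methylene end, to C1, which bears a methyl group and a cyano group. C6-C8 forms and C5-C1 forms, so a ring closes, and the product as drawn is a five-membered ring with one nitrogen in it and with C1 as a carbon that bears four carbon neighbours.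

From these structures the forecaster reasoned that both new bonds would be made in one act of ring closure. It thought that the cyano group on C1 should pull electron density out of the double bond and leave C8 as the most electrophilic carbon of the alkene. The contact from C6 to C8 was therefore expected to be the shorter of the two at the transition state. The forecaster argued that C1, with two substituents and on its way to being quaternary, should be harder to approach, so that the contact from C5 to C1 should be the longer one. The forecaster pictured the charge-separated partner A as a high-energy, reactive species whose charge separation would vanish on ring closure. It reasoned that the product ring should be strongly stabilised. The saddle point was accordingly expected to come early on the path, with both new bonds still long. For the same reasons the forecaster judged that the climb from the complex of the two partners should be low in absolute terms.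

The geometry comes before the energies. In the optimised saddle point, which has a single imaginary frequency of 346i cm-1, the contact between the cyano-bearing carbon of partner A and the methylene end of partner B appears as a C6-C8 distance of 2.32 Å at the transition state. On that distance, the forecast of 2.20 Å for C6-C8 came out 0.12 Å too short, which counts as a hit. The other contact, which joins the methylene end of partner A to the substituted carbon of partner B, is found as a C5-C1 distance of 2.44 Å. The forecast of 2.40 Å for C5-C1 came out 0.04 Å too short, which counts as a hit. For scale, the ring that results has a C6-C8 distance of 1.56 Å at the product end of the path and a C5-C1 distance of 1.58 Å.

How far have the bonds come at this point? A convention is needed here: charges are IAO charges and bond orders are Wiberg bond orders in the IAO basis, at B3LYP-D3(BJ)/def2-SVP. By this count C6-C8 has covered 32% of the way to its product bond order at the transition state, and C5-C1 has covered 26% of the way to its product bond order. Between the same two carbons of partner B the analysis leaves C8-C1 with a bond order of 1.51, and within partner A it leaves C5-N2 with a bond order of 1.41. Charge has also moved between the molecules: partner A has given up 0.17 e of charge at the transition state. Along the whole path, along the path the bonds change in one stage. As to where the saddle point lies, the blind forecast that the transition state would be early holds: the saddle point is early.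

The energies remain, and for them the convention is that what follows is electronic energy at ωB97M-V/def2-TZVP on geometries from B3LYP-D3(BJ)/def2-SVP in the gas phase wherever nothing else is named, with each barrier counted from the complex of the two partners. This step's numbers are for its exo transition state. Ring closure comes with a reaction energy of -50.7 kcal/mol in electronic energy between the minima at the two ends of the path at ωB97M-V/def2-TZVP//B3LYP-D3(BJ)/def2-SVP in the gas phase. The height of the climb depends on the functional and basis chosen for the single points: keeping the structures of the saddle point and of the minima on both sides as B3LYP-D3(BJ)/def2-SVP gave them, the barrier in electronic energy above the complex of the two partners in the gas phase is 6.2 kcal/mol at B3LYP-D3(BJ)/def2-SVP, 5.5 kcal/mol at B3LYP-D3(BJ)/6-31G(d), 5.6 kcal/mol at M06-2X/6-31G(d), 9.2 kcal/mol at ωB97X-D/def2-TZVP and 7.7 kcal/mol at ωB97M-V/def2-TZVP. Regarding this last value, the blind forecast of 10.0 kcal/mol for the barrier in electronic energy above the complex of the two partners at ωB97M-V/def2-TZVP//B3LYP-D3(BJ)/def2-SVP in the gas phase came out 2.3 kcal/mol too high.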